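How far have the two new bonds come at the saddle point of `C1CC12[CH:7]=[CH:1][CH:9]=[CH:8]2.C1CC1[CH:5]=[S:2]>>C1CC1[C@H:5]1[C@@H:7]2C3(CC3)[C@@H:8]([CH:9]=[CH:1]2)[S:2]1`, and how high is that saddle point?

As drawn, from left to right, this step is a hetero-Diels-Alder reaction of a diene with a thiocarbonyl compound. Partner A is `[CH:1]1=[CH:7]C2([CH:8]=[CH:9]1)CC2`, which bears C1, C7, C8 and C9, and partner B is `[S:2]=[CH:5]C1CC1`, which bears S2 and C5. Partner A is a five-membered carbon ring with the double bonds C7-C1 and C9-C8, linked through C1-C9. Its remaining ring carbon joins C7 to C8 and is also a member of a cyclopropane ring. In partner B, C5 carries a cyclopropyl group and is doubly bonded to S2. Two bonds form, C7-C5 and C8-S2, so a new ring closes across C7 and C8. C5-S2 drops to a single bond, C7-C1 and C9-C8 drop to single bonds, and C1-C9 rises to a double bond. Both reacting carbons of partner A stand next to the cyclopropane carbon, and C5 bears the cyclopropyl group. What does the saddle point look like, which partner gives electrons, and what does it cost to bend each partner into shape?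

At the transition state the reacting atoms form a ring of six atoms, and the arrangement is endo. The optimised structure has C7-C5 at 2.18 Å and C8-S2 at 2.51 Å at the transition state. The product end of the path has C7-C5 measuring 1.57 Å at the product end of the path and C8-S2 measuring 1.89 Å. How far has each new bond come? Bond orders are Wiberg bond orders in the IAO basis and charges are IAO charges, at B3LYP-D3(BJ)/def2-SVP. C7-C5 has made 41% of its change in bond order at the transition state, and C8-S2 has made 36% of its change in bond order. In the same structure, the bond order of C7-C5 at the transition state, 0.40, is larger than that of C8-S2, 0.34. Of the bonds already drawn, the saddle point shows a C5-S2 bond order of 1.44 at the transition state and a C1-C9 bond order of 1.41. Where between reactants and product does this point lie? The two forming bonds have made 38% of their change in bond order on average, and the transition state is early. The path runs in one stage.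

Which way does charge flow? Partner A has given up 0.18 e of charge at the transition state, and partner B has taken up 0.18 e of charge at the transition state. Among the frontier orbitals, the gap from the HOMO of partner A to the LUMO of partner B at B3LYP-D3(BJ)/def2-SVP, 3.9 eV, is smaller than the gap from the HOMO of partner B to the LUMO of partner A at B3LYP-D3(BJ)/def2-SVP, 5.2 eV.

How high is the climb? Unless the sentence names something else, read every energy as electronic energy at ωB97M-V/def2-TZVP on geometries from B3LYP-D3(BJ)/def2-SVP in the gas phase and every barrier as measured from the separated molecules. The calculation gives a barrier of 8.6 kcal/mol at ωB97M-V/def2-TZVP//B3LYP-D3(BJ)/def2-SVP in the gas phase, in electronic energy, above the separated molecules. What goes into the climb can be split by partner. The electronic distortion energy of partner B at B3LYP-D3(BJ)/def2-SVP in the gas phase, 9.3 kcal/mol, is smaller than that of partner A, 13.6 kcal/mol. At the level of the geometries, the 13.6 kcal/mol of electronic energy to distort partner A, the 9.3 kcal/mol of electronic energy to distort partner B and the electronic interaction energy of -19.3 kcal/mol between them add up to the barrier of 3.6 kcal/mol in electronic energy above the separated molecules at B3LYP-D3(BJ)/def2-SVP in the gas phase. Where does the step end? Its end point comes with a reaction energy of -27.1 kcal/mol at ωB97M-V/def2-TZVP//B3LYP-D3(BJ)/def2-SVP in the gas phase, in electronic energy, between the separate, relaxed molecules of the two sides.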